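A: In `C/[C:1](=[CH:4]/[C:9](c1ccc(C#N)cc1)=[O:3])[O:2][CH:5]=O`, C1 carries a methyl group and O2, C4 carries one hydrogen, and O2 links C1 to the formyl carbon C5.

B: And the other end of the chain?

A: C4 links C1 to C9, and C9 carries the ketone oxygen O3 and a benzene ring with a cyano group para to C9. Reading along the chain gives O2, C1, C4, C9, O3, with a carbon-carbon double bond between C1 and C4 and a carbon-oxygen double bond between C9 and O3.

B: So O2 is an ester oxygen and O3 a ketone oxygen, with the chain between them. What stands on the other side of the arrow?

A: The other side is `C[C:1](/[CH:4]=[C:9](/c1ccc(C#N)cc1)[O:3][CH:5]=O)=[O:2]`.

B: There the formyl group is bonded to O3, and O2 has become a ketone oxygen on C1, next to the methyl group.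

A: Right. The formyl group passes from O2 to O3: O3-C5 forms and O2-C5 breaks, in the same step.

B: And the bonds of the chain?

A: C1-O2 rises to a double bond and C4-C1 drops to a single bond. At the other end, C9-C4 rises to a double bond and O3-C9 drops to a single bond.

B: So the product is again a formate on a carbon-carbon double bond beside a ketone, with the two ends exchanged: the ketone now stands on the methyl side and the formate on the aryl side.

A: Yes. C4 keeps its hydrogen, C5 keeps its hydrogen, and the methyl group and the cyano-bearing ring stay on C1 and C9.

B: How high is the saddle point between these two structures?

A: Each number in a solvent rests on single points at the gas-phase geometries, in electronic energy at B3LYP-D3(BJ)/def2-SVP, and is set against the gas phase; the barrier is counted from the minimum at the reactant end of the path; up to 0.5 kcal/mol counts as about the same. For the transfer of C5 from O2 to O3 the calculation gives a barrier of 10.6 kcal/mol in the gas phase.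

B: In acetonitrile the conductor-like model leaves the barrier unchanged to the tenth of a kcal/mol and SMD lowers it by 0.4 kcal/mol: both count as about the same as in the gas phase.

A: In toluene the conductor-like model leaves the barrier unchanged to the tenth of a kcal/mol and SMD lowers it by 0.4 kcal/mol: both count as about the same as in the gas phase.

B: Between the two solvents in the conductor-like model the barrier differs by 0.0 kcal/mol, which counts as about the same.

A: C5 is the one atom that changes its oxygen partner in this step.

B: The charges are IAO charges.

A: The labelled atoms are the formyl carbon C5, the oxygens O2 and O3, and the chain carbons C1, C4 and C9, and at them O3-C5 forms, O2-C5 breaks, C9-C4 rises to a double bond, C1-O2 rises to a double bond, O3-C9 drops to a single bond and C4-C1 drops to a single bond.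

B: At the transition state the labelled atoms bear about as much charge, signs aside, as at the reactant end of the path. Take 100 steps computed alike whose labelled atoms bear about as much charge, signs aside, at the transition state: acetonitrile in the conductor-like model lowers the barrier in 46 of them, leaves it about the same in 36 and raises it in 18; this step is among the 36 with about the same barrier; in SMD acetonitrile leaves this step's barrier about the same.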